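Start at the reactant end of the path, with the labelled structure `CC(=O)c1ccc([C:9]([N-:3][N+:5]#[C:7]C)=[O:1])cc1`. I read it the way I read any structure on a scheme, beginning at the benzene ring. The ring carries two groups opposite each other. One is an acetyl group, which stands unchanged on both sides of the reaction as drawn, and I set it aside. The other is C9, a carbonyl carbon with a double bond to O1 and a single bond to N3. N3 bears a formal negative charge and is joined to N5, which bears a formal positive charge. N5 has a triple bond to C7, and C7 carries a methyl group. So the chain runs from O1 through C9, N3 and N5 to C7, and its two ends are the atoms that have to meet.

The other side of the reaction is `CC(=O)c1ccc(-[c:9]2[n:3][n:5][c:7](C)[o:1]2)cc1`. Its new ring has five members: one oxygen, two nitrogens and two carbons. The drawing of this side shows no formal charges. The step drawn here, read from left to right, is a ring closure of an N-acyl nitrile imine to a 1,3,4-oxadiazole.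

By bond order is meant the Wiberg bond order in the IAO basis. The one bond drawn as forming is C7-O1. C9-O1 drops to a single bond in the ring, and N3-C9 gains double-bond character. C7-N5 is drawn triple on the left and stands as a ring bond on the right.

The drawing leaves open how high the climb is and where its top lies. For the energies, barriers are counted from the minimum at the reactant end of the path; unless something else is named they are given in electronic energy, in the gas phase, at B3LYP-D3(BJ)/def2-SVP. The atoms to watch are C7 and O1, the two ends of the chain. At 2% of the stretch of the path in which the bonds change the electronic energy at B3LYP-D3(BJ)/def2-SVP in the gas phase is 6.2 kcal/mol above the minimum at the reactant end of the path, with C7-O1 at 2.55 Å (bond order 0.11).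

Where does the transition state lie? The transition state lies at 26% of the stretch of the path in which the bonds change.

How high is the barrier at that point? In the calculation the step has a barrier of 7.1 kcal/mol in electronic energy above the minimum at the reactant end of the path at B3LYP-D3(BJ)/def2-SVP in the gas phase. Beside it stands a barrier of 5.2 kcal/mol in electronic energy above the minimum at the reactant end of the path at ωB97M-V/def2-TZVP//B3LYP-D3(BJ)/def2-SVP in the gas phase.

How far has the bond change come at the transition state? Judged by how far the bond change has come at the transition state, 16% (under 40% early, over 60% late), the transition state is early; the per cent of the stretch says where it lies on the way, which is another measure. The path has a single stage.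

Then look again at C7-O1. At 51% of the stretch of the path in which the bonds change the electronic energy at B3LYP-D3(BJ)/def2-SVP in the gas phase is 4.4 kcal/mol above the minimum at the reactant end of the path, with C7-O1 at 2.02 Å (bond order 0.44). At 51% of that stretch the path is not yet at its end: the energy there lies 36.0 kcal/mol above the minimum at the product end of the path. The calculation finds a reaction energy in electronic energy between the minima at the two ends of the path at B3LYP-D3(BJ)/def2-SVP in the gas phase that comes to -31.6 kcal/mol. This step's reaction energy is better taken from ωB97M-V/def2-TZVP, which on the same geometries gives -39.7 kcal/mol.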